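A: Start with what the forecaster had in front of it: the structures, the bonds that change, the level and the medium, and no number from the calculation. The step as drawn is `C[SiH:5](C)[O:2]/[CH:1]=[CH:9]\[CH:3]=[N:6]\c1ccccc1F>>C[SiH:5](C)[N:6](c1ccccc1F)/[CH:3]=[CH:9]\[CH:1]=[O:2]`.

B: What does that drawing amount to?

A: As drawn, from left to right, this step is a 1,5-shift of a silyl group from oxygen to nitrogen.

B: Which atoms take part?

A: Si5 carries two methyl groups and a hydrogen. It is bonded to O2 in the reactant and to N6 in the product. The chain runs from O2 through C1, C9 and C3 to N6, and N6 also bears the ortho-fluorophenyl group. The N6-Si5 bond forms and the O2-Si5 bond breaks. As drawn, C3-C9 and C1-O2 each rise to a double bond, while N6-C3 and C9-C1 each drop to a single bond.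

B: How would someone with only that reason about it?

A: The forecaster pictured silicon bridging O2 and N6 in a cyclic arrangement. It reasoned that silicon would become pentacoordinate, but mistakenly put oxygen and nitrogen in the two apical positions; in a ring this small, only one of them can be apical.

B: And the height of the barrier?

A: The forecaster argued that the ortho-fluorophenyl group would make N6 a weaker donor toward silicon. It expected that weaker donor to raise the barrier a little.

B: And the transition state itself?

A: The forecaster expected both bonds at silicon to be stretched there. It reasoned that N6-Si5 would still be clearly longer than a final bond and that O2-Si5 would have stretched moderately. It concluded that the transition state would be central.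

B: Now the calculation. Take the new bond.

A: The new bond reaches an N6-Si5 distance of 1.85 Å at the product end of the path. The point in question has an N6-Si5 distance of 2.07 Å at the transition state. The forecast of 2.10 Å for N6-Si5 is 0.03 Å longer than the calculated value and counts as a hit.

B: The bond being lost?

A: It starts from an O2-Si5 distance of 1.72 Å at the reactant end of the path and reaches an O2-Si5 distance of 1.88 Å at the transition state. The forecast of 1.90 Å for O2-Si5 is 0.02 Å longer than the calculated value and counts as a hit.

B: How far has each bond come?

A: By bond order is meant the Wiberg bond order in the IAO basis, by charge the IAO charge, at B3LYP-D3(BJ)/def2-SVP. The two bonds at silicon show an N6-Si5 bond order of 0.47 at the transition state and an O2-Si5 bond order of 0.48. The chain shows a C3-C9 bond order of 1.30 and a C1-O2 bond order of 1.37. Beside them stand an N6-C3 bond order of 1.56 and a C9-C1 bond order of 1.46.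

B: Expressed as progress?

A: N6-Si5 has covered 61% of the way to its product bond order, and O2-Si5 has covered 36% of the way to its product bond order. N6-Si5 is further along than O2-Si5 at the transition state. The two forming and breaking bonds have made 49% of their change in bond order on average at the transition state. The step has a synchronicity of 0.74 at the transition state. The blind forecast that the transition state would be central holds: the transition state is central.

B: What do the atoms at the reacting centre carry?

A: On O2 the path runs from a charge of -0.53 e on O2 at the reactant end of the path to a charge of -0.47 e on O2 at the transition state. On Si5 it runs from a charge of 1.14 e on Si5 at the reactant end of the path to a charge of 1.08 e on Si5 at the transition state. N6 has a charge of -0.28 e on N6 at the reactant end of the path and a charge of -0.28 e on N6 at the transition state.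

B: Then the energy.

A: The level is ωB97M-V/def2-TZVP//B3LYP-D3(BJ)/def2-SVP in the gas phase and the energies are given in electronic energy, unless something else is named; a barrier is counted from the reactant at its lowest located minimum. The step carries a 2.6 kcal/mol reaction energy in electronic energy between the separate, relaxed molecules of the two sides at ωB97M-V/def2-TZVP//B3LYP-D3(BJ)/def2-SVP in the gas phase.

B: And how high is the barrier across the functionals?

A: With the saddle point and the minima on both sides kept as optimised at B3LYP-D3(BJ)/def2-SVP, the barrier in electronic energy above the reactant at its lowest located minimum in the gas phase comes to 6.9 kcal/mol at B3LYP-D3(BJ)/def2-SVP, 8.1 kcal/mol at M06-2X/6-311+G(d,p), 4.8 kcal/mol at PBE0-D3(BJ)/def2-SVP, 7.7 kcal/mol at ωB97X-D/def2-TZVP and 6.5 kcal/mol at ωB97M-V/def2-TZVP. The blind forecast of 23.0 kcal/mol for the barrier in electronic energy above the reactant at its lowest located minimum at ωB97M-V/def2-TZVP//B3LYP-D3(BJ)/def2-SVP in the gas phase lies 16.5 kcal/mol over the calculated value.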